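Notes to self: one step, one saddle point, several levels. The reaction as drawn: `Clc1cccc([C:6]#[N+:9][O-:8])c1.C/[CH:7]=[CH:5]/C=O>>C[C@@H:7]1[C:6](c2cccc(Cl)c2)=[N:9][O:8][C@H:5]1C=O`. On the left, C6 carries the chlorophenyl ring, with the chlorine meta to the ring carbon that bears C6. C6 is bonded to N9, and N9 is bonded to O8, with a formal plus on N9 and a formal minus on O8. In the other molecule, C7 carries a methyl group, C5 carries the aldehyde group, and a double bond joins C7 and C5.

As drawn, from left to right, this step is a 1,3-dipolar cycloaddition of a nitrile oxide to an alkene.

Reading across the arrow: C6-C7 forms and O8-C5 forms. C7-C5 drops to a single bond. C6-N9 is drawn triple on the left and double on the right. The product holds a five-membered ring made of C5, C7, C6, N9 and O8, with the methyl group on C7, the aldehyde group on C5 and the chlorophenyl ring on C6.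

The saddle point and the minima on both sides were optimised at B3LYP-D3(BJ)/def2-SVP in the gas phase. At that saddle point the reacting atoms form a ring of five atoms, and the carbonyl group on C5 is s-cis: its oxygen is on the same side of its bond to C5 as the double bond C7-C5. Every other level in these notes is a single point on those geometries.

Open questions. How high is the barrier on the way to this ring? What is the reaction energy? And how far do those two numbers differ from level to level?

Unless something else is named, barriers are counted from the separated molecules and given in electronic energy, in the gas phase, at B3LYP-D3(BJ)/def2-SVP. The calculation gives a barrier that comes to 7.9 kcal/mol above the separated molecules, in electronic energy at B3LYP-D3(BJ)/def2-SVP in the gas phase. For the whole step it finds a reaction energy of -37.9 kcal/mol between the separate, relaxed molecules of the two sides, in electronic energy at B3LYP-D3(BJ)/def2-SVP in the gas phase.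

Now the single points, one level at a time. Next up is the level that keeps the functional of the geometry's own level and swaps the basis set. On those geometries it yields a barrier that comes to 11.7 kcal/mol above the separated molecules, in electronic energy at B3LYP-D3(BJ)/def2-TZVP//B3LYP-D3(BJ)/def2-SVP in the gas phase. The whole step comes out as a reaction energy of -32.8 kcal/mol between the separate, relaxed molecules of the two sides, in electronic energy at B3LYP-D3(BJ)/def2-TZVP//B3LYP-D3(BJ)/def2-SVP in the gas phase. Set against B3LYP-D3(BJ)/def2-SVP, B3LYP-D3(BJ)/def2-TZVP//B3LYP-D3(BJ)/def2-SVP raises the barrier, counted from the separated molecules, by 3.8 kcal/mol; both barriers are in electronic energy in the gas phase.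

Then the level where the basis set stays and the functional is swapped. Here the computed step has a barrier that comes to 11.4 kcal/mol above the separated molecules, in electronic energy at PBE0-D3(BJ)/def2-TZVP//B3LYP-D3(BJ)/def2-SVP in the gas phase. Its overall energy change is a reaction energy of -41.1 kcal/mol between the separate, relaxed molecules of the two sides, in electronic energy at PBE0-D3(BJ)/def2-TZVP//B3LYP-D3(BJ)/def2-SVP in the gas phase. Set against B3LYP-D3(BJ)/def2-SVP, PBE0-D3(BJ)/def2-TZVP//B3LYP-D3(BJ)/def2-SVP raises the barrier, counted from the separated molecules, by 3.5 kcal/mol; both barriers are in electronic energy in the gas phase.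

The last two levels share one basis set and differ in functional. Taking the first of them, the same geometries show a barrier that comes to 13.9 kcal/mol above the separated molecules, in electronic energy at ωB97X-D/6-311+G(d,p)//B3LYP-D3(BJ)/def2-SVP in the gas phase. Across the step it has a reaction energy of -42.1 kcal/mol between the separate, relaxed molecules of the two sides, in electronic energy at ωB97X-D/6-311+G(d,p)//B3LYP-D3(BJ)/def2-SVP in the gas phase. Set against B3LYP-D3(BJ)/def2-SVP, ωB97X-D/6-311+G(d,p)//B3LYP-D3(BJ)/def2-SVP raises the barrier, counted from the separated molecules, by 6.0 kcal/mol; both barriers are in electronic energy in the gas phase.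

That leaves the other one, with a barrier that comes to 14.4 kcal/mol above the separated molecules, in electronic energy at M06-2X/6-311+G(d,p)//B3LYP-D3(BJ)/def2-SVP in the gas phase. For the step as a whole, the same geometries give a reaction energy of -44.1 kcal/mol between the separate, relaxed molecules of the two sides, in electronic energy at M06-2X/6-311+G(d,p)//B3LYP-D3(BJ)/def2-SVP in the gas phase. Set against B3LYP-D3(BJ)/def2-SVP, M06-2X/6-311+G(d,p)//B3LYP-D3(BJ)/def2-SVP raises the barrier, counted from the separated molecules, by 6.5 kcal/mol; both barriers are in electronic energy in the gas phase.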